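The difluoromethyl member: `C/[N:2]=[CH:9]/[C:5](C(F)F)=[CH:3]\[O:4][SiH:1](C)C>>C[N:2](/[CH:9]=[C:5](/C(F)F)[CH:3]=[O:4])[SiH:1](C)C`

The methyl member: `C/[N:2]=[CH:9]/[C:5](C)=[CH:3]\[O:4][SiH:1](C)C>>C[N:2](/[CH:9]=[C:5](/C)[CH:3]=[O:4])[SiH:1](C)C`

Read from left to right, both reactions drawn here are of one class: each is a 1,5-shift of a silyl group from oxygen to nitrogen.

What stays the same in both reactions is the open chain of five atoms, N2, C9, C5, C3 and O4, and the silyl group on its oxygen end. N2 is an imine nitrogen and carries a methyl group. O4 is the oxygen of a silyl enol ether and is bonded to Si1, which bears one hydrogen and two methyl groups. In both reactions N2-Si1 forms and O4-Si1 breaks. Along the chain, N2-C9 drops to a single bond, C9-C5 rises to a double bond, C5-C3 drops to a single bond and C3-O4 rises to a double bond. The one group that is changed stands on C5, the middle atom of the chain: the difluoromethyl member carries a difluoromethyl group there, the methyl member a methyl group. No bond at C5 forms or breaks, and C5 stands two bonds from N2 and two bonds from O4. Each product is an aldehyde at C3 and an enamine at the other end of the chain, with N2 bearing its methyl group and the dimethylsilyl group.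

The energies at both levels rest on the geometries optimised at B3LYP-D3(BJ)/def2-SVP; a barrier means, for both members, the height above the reactant at its lowest located minimum; electronic energy and the gas phase hold for every barrier here; which barrier is the lower is said only for gaps over 1.0 kcal/mol.

At M06-2X/def2-TZVP one finds a barrier of 5.0 kcal/mol for the difluoromethyl member and of 8.8 kcal/mol for the methyl member; between the two lies a gap of 3.8 kcal/mol, the difluoromethyl member being the lower.

The barriers at ωB97M-V/def2-TZVP are 4.2 kcal/mol for the difluoromethyl member and 7.5 kcal/mol for the methyl member; between the two lies a gap of 3.3 kcal/mol, the difluoromethyl member being the lower.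

The change from M06-2X/def2-TZVP to ωB97M-V/def2-TZVP moves the difluoromethyl member's barrier by -0.8 kcal/mol and the methyl member's by -1.3 kcal/mol; the methyl member's barrier less the difluoromethyl member's makes a gap of +3.8 kcal/mol before the change and of +3.3 kcal/mol after, a move of 0.5 kcal/mol.

Taking the counted pairs of the class together, 72 pairs of 62 reactions, the same change of level moves a barrier by 1.3 kcal/mol in the median and a pair's gap by 0.4 kcal/mol, sizes without sign; eight of ten gaps move by 0.7 kcal/mol or less; of the 51 pairs whose gap is called at M06-2X/def2-TZVP, the order is kept at ωB97M-V/def2-TZVP by 50, turned round by none and too close to call for 1; the count holds this pair too.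

Where a further pair of the class comes in, the gap at M06-2X/def2-TZVP carries over to ωB97M-V/def2-TZVP as it is, within 0.7 kcal/mol in eight cases of ten; a single barrier is another matter: its median move, 1.3 kcal/mol, is at least twice the gap's, 0.4 kcal/mol; these numbers are on the change of level alone, not on how true either level is.

This pair's own move of the gap, 0.5 kcal/mol, lies within the 0.7 kcal/mol of eight in ten; the pair's order holds: the difluoromethyl member has the lower barrier at M06-2X/def2-TZVP and at ωB97M-V/def2-TZVP.

How often such an estimate holds was counted on some computed cases of the class; for further cases it may hold less often.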